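On first seeing the two structures, the forecaster thought of a single ring closure in which both new bonds would be made in one go. Let us follow that thought and then check it, item by item.

Start with what is drawn. Partner A is `N#C[C:7]#[N+:5][O-:3]`, which bears O3, N5 and C7, and partner B is `C[C:9](C)=[CH:1]Cl`, which bears C1 and C9. The product `C[C:9]1(C)[O:3][N:5]=[C:7](C#N)[C@H:1]1Cl` is a five-membered ring. The cyano group sits on C7, the chlorine on C1, and the two methyl groups on C9. Which bonds must appear? C7-C1 forms and O3-C9 forms; you can read that straight from the labelled reaction `N#C[C:7]#[N+:5][O-:3].C[C:9](C)=[CH:1]Cl>>C[C:9]1(C)[O:3][N:5]=[C:7](C#N)[C@H:1]1Cl`.

How did the reasoning go from there? The forecaster reasoned that the cyano group would pull down the acceptor orbital of its molecule and make C7 electrophilic. It reasoned that the two methyl groups on C9 would make the alkene nucleophilic at C1. The carbon-carbon contact was therefore expected to be the tighter of the two at the saddle point. The forecaster thought that the fully substituted carbon C9 would keep the oxygen at a greater distance. On the barrier, the forecaster argued that additions of this kind should be easy and that the cyano group should help further. It expected the three substituents on the alkene to add some cost back. Finally, the forecaster judged that the reaction would release a great deal of energy, so that the saddle point should come early.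

Now to the calculation, and geometry comes before energy. What does the optimised saddle point look like? The reacting atoms form a ring of five atoms, and the structure has a single imaginary frequency of 441i cm-1. The carbon-carbon contact appears as a C7-C1 distance of 2.22 Å at the transition state. The forecast of 2.15 Å for C7-C1 was 0.07 Å too short, which counts as a hit. And the oxygen end? There the saddle point shows an O3-C9 distance of 2.41 Å. On this second contact, the forecast of 2.40 Å for O3-C9 was 0.01 Å too short, which counts as a hit. For scale, the finished ring has a C7-C1 distance of 1.50 Å at the product end of the path and an O3-C9 distance of 1.48 Å.

You may ask which way the electrons go. A convention is needed here: by bond order is meant the Wiberg bond order in the IAO basis, by charge the IAO charge, at B3LYP-D3(BJ)/def2-SVP. In the orbital energies, the gap from the HOMO of partner A to the LUMO of partner B at B3LYP-D3(BJ)/def2-SVP, 8.6 eV, is larger than the gap from the HOMO of partner B to the LUMO of partner A at B3LYP-D3(BJ)/def2-SVP, 4.2 eV. At the saddle point itself, partner A has taken up 0.12 e of charge at the transition state.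

How high is the climb? One more convention: the level is ωB97M-V/def2-TZVP//B3LYP-D3(BJ)/def2-SVP in the gas phase and the energies are given in electronic energy, unless something else is named; a barrier is counted from the separated molecules. The choice of functional leaves its mark on the same geometry: you find a barrier of 16.5 kcal/mol in electronic energy above the separated molecules at B3LYP/6-31G(d)//B3LYP-D3(BJ)/def2-SVP in the gas phase. With the dispersion correction in place you find a barrier of 9.2 kcal/mol in electronic energy above the separated molecules at B3LYP-D3(BJ)/6-31G(d)//B3LYP-D3(BJ)/def2-SVP in the gas phase. The reference value for our comparison is a barrier of 14.3 kcal/mol in electronic energy above the separated molecules at ωB97M-V/def2-TZVP//B3LYP-D3(BJ)/def2-SVP in the gas phase. As to the height, the blind forecast of 11.0 kcal/mol for the barrier in electronic energy above the separated molecules at ωB97M-V/def2-TZVP//B3LYP-D3(BJ)/def2-SVP in the gas phase was 3.3 kcal/mol too low. Across the whole step the computed balance is a reaction energy of -52.4 kcal/mol in electronic energy between the separate, relaxed molecules of the two sides at ωB97M-V/def2-TZVP//B3LYP-D3(BJ)/def2-SVP in the gas phase.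

Last question: where along the path does the saddle point lie? Look at the bond orders, where C7-C1 has made 29% of its change in bond order at the transition state and O3-C9 has made 20% of its change in bond order. The alkene bond still shows a bond order of 1.56 for C1-C9. For the position on the path, then, the blind forecast that the transition state would be early holds: the saddle point is early.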